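The bonds to be made and broken are named by the atom labels of `FC(F)(F)c1cn[c:3]([N:9]=[N+:5]=[N-:7])[n:1]c1>>FC(F)(F)c1cn[c:3]2[n:9][n:5][n:7][n:1]2c1`. As drawn, from left to right, this step is an azide-tetrazole ring closure. One bond has to be made, N1-N7, and none has to be broken. The reactant is a pyrimidine ring with an azide group on C3, and a trifluoromethyl group stands on the ring carbon across from C3. C3 lies between two ring nitrogens, N1 and an unlabelled one, and is joined to N9 of the azide chain by a single bond. The chain runs from N9 through N5 to N7, with a double bond between each neighbouring pair, a formal plus charge on N5 and a formal minus charge on N7. The new bond joins the chain end N7 to the ring nitrogen N1, which then has three ring bonds. C3-N9 gains double-bond character. The product has two fused rings and no formal charges: a five-membered tetrazole ring of C3, N9, N5, N7 and N1 shares the atoms C3 and N1 with the six-membered pyrimidine ring. Each barrier stands above the reactant at its lowest located minimum; no structure was relaxed in a solvent model: each such model acts on the gas-phase geometries as they are; one level serves throughout, B3LYP-D3(BJ)/def2-SVP, and the energies are electronic. From the gas phase to a conductor-like polarizable continuum model of toluene this step's barrier goes from 25.4 kcal/mol to 24.5 kcal/mol: a change of -0.9 kcal/mol. With 414 steps of this class counted, a median shift of -0.6 kcal/mol is found, and a span of -0.9 kcal/mol to -0.2 kcal/mol for eight of ten; this step belongs to those counted and lies at the lower edge of that span. Should a further step of the class come up, take 0.6 kcal/mol off the value in the gas phase, and the result estimates that step's barrier in the conductor-like model of toluene; the margin that goes with the estimate is 0.4 kcal/mol (so far does the span reach from its median); what the margin covers is the shift's spread among the counted steps, not a model's error; with 0.4 kcal/mol of margin on 0.6 kcal/mol, eight cases of ten share the sign of the shift, while its size runs from -0.9 kcal/mol to -0.2 kcal/mol. With this step's own numbers the rule reads 25.4 kcal/mol less 0.6 kcal/mol, or 24.8 kcal/mol; in the conductor-like model of toluene the calculation finds 24.5 kcal/mol, so that 0.3 kcal/mol lies between the two, inside the margin; with nothing taken off the gap would be 0.9 kcal/mol.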